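The labels on the reacting atoms name the bonds that have to be made and broken: `Fc1cc(F)cc([CH2:8][OH:6])c1.C[N:4]=[CH2:5]>>Fc1cc(F)cc([CH:8]=[O:6])c1.C[NH:4][CH3:5]`. The step drawn here, read from left to right, is an uncatalysed transfer of two hydrogens from an alcohol to an imine. The alcohol `[OH:6][CH2:8]c1cc(F)cc(F)c1` carries its hydroxyl group, O6 with H6, on the benzylic carbon C8, whose other partners are a benzene ring, H8 and one further hydrogen. The ring holds two fluorine atoms, each meta to the ring carbon that bears C8. The imine `[CH2:5]=[N:4]C` has a double bond between C5 and N4, with a methyl group on N4 and two further hydrogens on C5. On the product side stand the aldehyde `[O:6]=[CH:8]c1cc(F)cc(F)c1` and dimethylamine `C[NH:4][CH3:5]`. H8 passes from C8 to C5: H8-C8 breaks and H8-C5 forms. H6 passes from O6 to N4: O6-H6 breaks and H6-N4 forms. C8-O6 rises to a double bond, and C8 in the aldehyde bears the ring and one hydrogen. C5-N4 drops to a single bond, and C5 is now a methyl group, the second on N4, which also bears the former H6. The energies are electronic, in the gas phase; each reaction energy is taken between the separate, relaxed molecules of the two sides; the two levels differ in how the energy is computed, not in the structures: the geometries are those of B3LYP-D3(BJ)/def2-SVP. The reaction energy of this step is -7.7 kcal/mol at M06-2X/def2-TZVP, -8.7 kcal/mol at ωB97M-V/def2-TZVP; the shift is -1.0 kcal/mol. Over 168 counted steps of this class, the shift has a median of -1.2 kcal/mol, eight of ten from -1.6 kcal/mol to -0.9 kcal/mol; this step is among those counted and lies inside that span. For a further step in this class, the class's rule gives that step's reaction energy at ωB97M-V/def2-TZVP as the one at M06-2X/def2-TZVP less 1.2 kcal/mol, usually to within 0.4 kcal/mol, that span's farthest reach from its median; what the margin covers is the shift's spread among the counted steps, not the error of either level. Applied to this step, the rule turns -7.7 kcal/mol into -8.9 kcal/mol (less 1.2 kcal/mol); at ωB97M-V/def2-TZVP the calculation gives -8.7 kcal/mol, a gap of 0.2 kcal/mol, inside the margin.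

How often such an estimate holds was counted on some computed cases of the class; for further cases it may hold less often.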